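Groups on the reacting atoms, read straight off the drawing: `CN(C)C(=O)[C@@H:7]([CH3:2])[N+:4](C)(C)[O-:3]>>CN(C)C(=O)[CH:7]=[CH2:2].C[N:4](C)[OH:3]`. As drawn, from left to right, this step is a Cope elimination.

The reactant is one molecule, neutral overall, that carries two formal charges: plus on N4 and minus on O3. It is an amine oxide. N4 bears four groups: O3, two methyl groups and C7. O3 is bonded to N4 alone. C7 is a stereocentre, and its four groups are N4, C2, one hydrogen and the carbonyl carbon of the dimethylamide group. The amide carbonyl therefore stands directly on the carbon that carries the charged nitrogen. C2 is a plain methyl carbon on C7, with three hydrogens, and H2 is one of those three. Read along the chain, the atoms that matter are H2, C2, C7, N4 and O3, with O3 at the far end from the former H2.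

Four bonds change, and one molecule becomes two. H2-C2 breaks and H2-O3 forms, which gives O3 a hydrogen of its own. C7-N4 breaks, which splits the molecule in two. C2-C7 rises to a double bond. One product is the alkene `[CH2:2]=[CH:7]C(=O)N(C)C`, with C2 now a methylene end and C7 a vinyl carbon that keeps its hydrogen and the dimethylamide group; the stereocentre is gone. The other product is the hydroxylamine `C[N:4](C)[OH:3]`, where N4 keeps its two methyl groups and the nitrogen-oxygen bond, and both formal charges are gone.

B3LYP-D3(BJ)/def2-SVP, gas phase, for energies, geometries and harmonic frequencies alike; in this class one molecule passes through the saddle point, and both barriers count from the reactant at its lowest located minimum. Added here is the change in zero-point energy, the energy that a molecule's vibrations keep even at absolute zero. This reaction's barrier: 17.5 kcal/mol in electronic energy, 13.0 kcal/mol with zero-point energy; the correction is -4.5 kcal/mol. Over 63 counted reactions of the class: a median of -4.3 kcal/mol, -4.8 kcal/mol to -3.5 kcal/mol for four in five. Taking 4.3 kcal/mol off the electronic barrier of each of these reactions gave the one with zero-point energy to within 0.8 kcal/mol in at least four cases in five: the margin to keep. For this reaction the median correction gives 13.2 kcal/mol, the computed barrier 13.0 kcal/mol: a gap of 0.2 kcal/mol, inside the margin. This step's electronic barrier is better taken from ωB97M-V/def2-TZVP, which on the same geometries gives 28.6 kcal/mol.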